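How does the step below run from its two reactants to its ring product, and where on the path does the transition state lie? The reaction as drawn is `[N-:9]=[N+:2]=[O:8].C=CC[CH:7]=[CH2:5]>>C=CC[C@@H:7]1[O:8][N:2]=[N:9][CH2:5]1`.

In the first reactant, N2 is the central atom of a three-atom chain and carries the formal positive charge. N9 stands at one end of the chain with the formal negative charge, and O8 stands at the other end. In the second reactant, C5 is a methylene end, doubly bonded to C7. C7 carries one hydrogen and an allyl group, and the carbon-carbon double bond of that allyl group stands unchanged on the right-hand side. C5 carries hydrogens alone. The two ends of the chain, O8 and N9, are the atoms that bond to these two carbons. Reading the labels, O8-C7 forms and N9-C5 forms, so two new bonds join the two molecules. O8-N2 drops to a single bond. C7-C5 drops to a single bond. The product holds a five-membered ring. Around it run C7, O8, N2, N9 and C5, and it bears no formal charge. The allyl group stands on C7, now a stereocentre, and C5 is a ring methylene group.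

As drawn, from left to right, this step is a 1,3-dipolar cycloaddition of nitrous oxide to an alkene.

What follows is electronic energy at B3LYP-D3(BJ)/def2-SVP in the gas phase, with each barrier counted from the complex of the two partners, wherever nothing else is named. Bond orders are Wiberg bond orders in the IAO basis and charges are IAO charges. The atoms to look at are the two pairs that must join, O8 with C7 and N9 with C5. At 3% of the stretch of the path in which the bonds change, the electronic energy at B3LYP-D3(BJ)/def2-SVP in the gas phase is 13.7 kcal/mol above the complex of the two partners, with O8-C7 at 2.46 Å (bond order 0.05), N9-C5 at 2.45 Å (0.06).

Where does the transition state lie? The transition state lies at 45% of the stretch of the path in which the bonds change. How high does it stand? The climb comes out as a barrier of 25.5 kcal/mol above the complex of the two partners, in electronic energy at B3LYP-D3(BJ)/def2-SVP in the gas phase. Beside that stands a barrier of 29.9 kcal/mol above the complex of the two partners, in electronic energy at ωB97M-V/def2-TZVP//B3LYP-D3(BJ)/def2-SVP in the gas phase. And is this transition state early or late? At the transition state the two forming bonds stand, on average, at 39% of their change in bond order; under 40% counts as early and over 60% as late, so it is early; the per cent of the stretch measures something else, the place on the way. The path runs in one stage.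

Look again at O8-C7 and N9-C5. At 76% of the stretch of the path in which the bonds change, the electronic energy at B3LYP-D3(BJ)/def2-SVP in the gas phase is 13.6 kcal/mol above the complex of the two partners, with O8-C7 at 1.83 Å (bond order 0.65), N9-C5 at 1.68 Å (0.83). At 76% of that stretch the path is not yet at its end: the energy there lies 20.6 kcal/mol above the minimum at the product end of the path. For the whole step the calculation finds a reaction energy of -7.0 kcal/mol between the minima at the two ends of the path, in electronic energy at B3LYP-D3(BJ)/def2-SVP in the gas phase.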